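Notes on the pair, structures first. The bromo member as drawn: `CC[C:3]#[N+:8][O-:9].C[C:6]#[C:7]Br>>CC[c:3]1[n:8][o:9][c:7](Br)[c:6]1C`. C7 carries the bromine, C6 carries a methyl group, and C3 of `CC[C:3]#[N+:8][O-:9]` carries an ethyl group. The other member swaps the alkyne `C[C:6]#[C:7]Br` for `C[C:6]#[C:7]COC`, with a methoxymethyl group on C7 in place of the bromine, and everything else stays. So the change sits directly on an atom that gains a bond: C3-C6 and O9-C7 are the two bonds that form, and a five-membered ring closes through them.

From the structures alone, the forecaster reasoned that bromine on C7 would lower the empty orbital of the alkyne and polarize the triple bond. It reasoned that O9 would then find C7 a more welcoming partner. The forecaster thought that a compact halogen would get in the way of the forming carbon-oxygen bond less than a carbon chain. The methoxymethyl group was thought to pull only weakly through its saturated carbon and to cost conformational freedom. The forecaster concluded that the bromo member would have the lower barrier and guessed the gap between the two.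

The setting, unless another is named: electronic energy, ωB97M-V/def2-TZVP//B3LYP-D3(BJ)/def2-SVP, the gas phase, with a barrier measured from the separated molecules. The blind forecast that the bromo member would have the lower barrier does not hold: the barrier in electronic energy above the separated molecules at ωB97M-V/def2-TZVP//B3LYP-D3(BJ)/def2-SVP in the gas phase for the bromo member, 18.3 kcal/mol, is higher than that for the methoxymethyl member, 15.7 kcal/mol. On the size of the gap, the blind forecast of 2.0 kcal/mol for the gap by which the bromo member would lie below the other, both barriers taken in electronic energy above the separated molecules at ωB97M-V/def2-TZVP//B3LYP-D3(BJ)/def2-SVP in the gas phase, came out 4.6 kcal/mol too large.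

Going from one member to the other, the barrier in electronic energy above the separated molecules at ωB97M-V/def2-TZVP//B3LYP-D3(BJ)/def2-SVP in the gas phase of the methoxymethyl member lies 2.6 kcal/mol below that of the bromo member.

Now the transition states, and a note on terms: by bond order is meant the Wiberg bond order in the IAO basis, by charge the IAO charge, at B3LYP-D3(BJ)/def2-SVP. The transition state is early in both members. The group stands on C7. The bond to ask about now is O9-C7, and its partner in the ring closure is C3-C6. At the transition state of the bromo member, C3-C6 and O9-C7 are about equally far along. Across the pair, the two members are about the same in the share of its change in bond order that C3-C6 has made, the share of its change in bond order that O9-C7 has made, the charge on C3 and the charge on C6, all at the transition state.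

What about the two atoms of the bond at the changed site? At the atom that carries the group, the charge on C7 at the transition state of the methoxymethyl member, -0.04 e, is more positive than that at the transition state of the bromo member, -0.17 e. The oxygen end comes with -0.31 e on O9 at the transition state of the bromo member and -0.33 e on O9 at the transition state of the methoxymethyl member.

The step ends at the ring `CCc1noc(Br)c1C` and at `CCc1noc(COC)c1C`, and for this pair the reaction energy in electronic energy between the separate, relaxed molecules of the two sides at ωB97M-V/def2-TZVP//B3LYP-D3(BJ)/def2-SVP in the gas phase for the methoxymethyl member, -82.9 kcal/mol, is higher than that for the bromo member, -85.2 kcal/mol.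

Final note, from the method that made the geometries: the barrier in electronic energy above the separated molecules at B3LYP-D3(BJ)/def2-SVP in the gas phase for the bromo member, 14.3 kcal/mol, is higher than that for the methoxymethyl member, 11.5 kcal/mol.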